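What does one see first in `C=[CH:5]/[N+:2](=C\N)[O-:9]>>C=[CH:5][O:9]/[N:2]=C/N`? The forecaster thought of a vinyl group sliding from nitrogen to oxygen. C5 is bonded to N2 in the reactant `C=[CH:5]/[N+:2]([O-:9])=C\N`. In the product `C=[CH:5][O:9]/[N:2]=C/N` the same carbon is bonded to O9. N2 carries the formal positive charge and O9 the formal negative one, and the two are direct neighbours. C5-N2 breaks and C5-O9 forms, and no other bond stands among those that change.

What would the saddle point look like? The forecaster pictured C5 bridging N2 and O9 in a cramped arrangement of three atoms. It reasoned that the nitrogen-oxygen bond would stay short, so both partial bonds to C5 should be stretched. The forming bond was expected to be slightly the longer of the two.

How high would the barrier be? The forecaster judged a migration of this type to be electronically disfavoured, so it expected a costly step. It thought that the amino group on the other nitrone carbon would make the oxygen reach more readily for C5, but that it would do nothing to weaken the breaking bond. The double bond of the vinyl group was expected to support whatever positive or radical-like character might develop at the migrating carbon, which should take something off the barrier, but the premise is mistaken: C5 is vinylic, so a cation or radical there gets no allylic stabilisation.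

Where on the path would the saddle point lie? The forecaster expected the product to be considerably more stable than the dipolar reactant, which should pull the transition state toward the reactant side. It argued that the tight bridge would force the two distances to be alike, and it concluded that the transition state should be called central.

So much for what the structures suggest. What has to be known first is whether there is a genuine saddle point for this shift at all. The optimised structure has a single imaginary frequency of 648i cm-1. Which of the two bonds moves in that mode? Here C5-O9 makes up 69% of the stretching of the two forming and breaking bonds in the imaginary mode.

Now the distances, one bond at a time. The bond to nitrogen starts as C5-N2 measuring 1.44 Å at the reactant end of the path. At the top of the path the calculation finds C5-N2 measuring 1.55 Å at the transition state. On this bond, the forecast of 1.90 Å for C5-N2 came out 0.35 Å too long. The bond to oxygen comes next, and the optimised saddle point shows C5-O9 measuring 1.62 Å. The forecast of 1.95 Å for C5-O9 came out 0.33 Å too long. For reference, the path ends with C5-O9 measuring 1.36 Å at the product end of the path.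

A length alone does not tell how much bonding there is. One convention is needed before going on: by bond order is meant the Wiberg bond order in the IAO basis, by charge the IAO charge, at B3LYP-D3(BJ)/def2-SVP. The saddle point then has C5-O9 with a bond order of 0.57 at the transition state and C5-N2 with a bond order of 0.70.

How is the charge spread over the three atoms? The starting structure carries 0.21 e on N2 at the reactant end of the path, -0.04 e on C5 and -0.56 e on O9. The same three atoms are then found with -0.01 e on N2 at the transition state, 0.12 e on C5 and -0.40 e on O9.

What does the shift cost? A second convention comes in at this point: the level is ωB97M-V/def2-TZVP//B3LYP-D3(BJ)/def2-SVP in the gas phase and the energies are given in electronic energy, unless something else is named; a barrier is counted from the minimum at the reactant end of the path. The two ends of the path are separated by a reaction energy of -18.0 kcal/mol in electronic energy between the minima at the two ends of the path at ωB97M-V/def2-TZVP//B3LYP-D3(BJ)/def2-SVP in the gas phase. The climb itself comes out as a 43.8 kcal/mol barrier in electronic energy above the minimum at the reactant end of the path at ωB97M-V/def2-TZVP//B3LYP-D3(BJ)/def2-SVP in the gas phase. Against that number, the blind forecast of 42.0 kcal/mol for the barrier in electronic energy above the minimum at the reactant end of the path at ωB97M-V/def2-TZVP//B3LYP-D3(BJ)/def2-SVP in the gas phase came out 1.8 kcal/mol too low, which counts as a hit.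

One question is left: how far along is the saddle point? Counted in bond order, C5-O9 has covered 50% of the way to its product bond order at the transition state, while C5-N2 has covered 28% of the way to its product bond order. Over both bonds, the two forming and breaking bonds have made 39% of their change in bond order on average. As to the place of the saddle point, the blind forecast that the transition state would be central does not hold: the transition state is early.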